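Problem. Consider the step `[H]/[N:7]=[CH:3]\N.C[CH:1]([NH2:6])[CH2:8]N>>[H]/[N:6]=[CH:1]\C.N[CH:3]([NH2:7])[CH2:8]N`, in which `[H]/N=C\N` and `CC(N)CN` give `[H]/N=C\C` and `NCC(N)N`. How high is the barrier, and where between the two sides does the transition state lie? The saddle point and the energies are the RGD1 data set's: electronic energies at B3LYP-D3/TZVP in the gas phase, each side as the set optimised it, each molecule on its own. The set assigned the saddle point to this reaction with a trained classifier and reports no path followed from it at a DFT level. Bond orders (Wiberg, IAO basis) and IAO charges are ours, at B3LYP-D3(BJ)/def2-SVP on the set's geometries.

Solution. The drawn structures fix the bookkeeping. In the reactants the methylene carbon C8 is bonded to C1, and H6 sits on N6. In the products C8 is bonded to C3, and the former H6 sits on N7. C3-C8 and N7-H6 are the new bonds; C8-C1 and H6-N6 are lost. C1-N6 rises to a double bond, and C3-N7 drops to a single bond. At the transition state the reacting atoms C1, N6, H6, N7, C3 and C8 form a ring of six.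

The forecaster reasoned that handing a saturated carbon between two carbon centres should be costly, because C8 would be poorly bonded to both partners. It reasoned that the amino group on C8 could ease this somewhat, while the amino group on C3 should make that carbon a weak acceptor. The hydrogen transfer between the nitrogens was expected to add little to the cost. The forecaster thought that attraction between the partners would take something off the barrier. It reasoned that lost conjugation should make the step energetically unfavourable, so that the forming carbon-carbon contact would be the shorter of the two.

For the height of the saddle point the calculation gives a 63.1 kcal/mol barrier above the separate reactants. The blind forecast of 66.0 kcal/mol for the barrier lies 2.9 kcal/mol over the calculated value. The two sides differ by a reaction energy that comes to 11.7 kcal/mol, and the way back has a reverse barrier above the separate products that comes to 51.5 kcal/mol.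

Next come the distances in the ring; the optimised structure has 2.61 Å for C3-C8 and 1.08 Å for N7-H6 and 2.46 Å for C8-C1 and 1.62 Å for H6-N6 at the transition state. On the new carbon-carbon contact: the forecast of 2.05 Å for C3-C8 is 0.56 Å shorter than the calculated value. For the bond that C8 gives up, the forecast of 2.15 Å for C8-C1 is 0.31 Å shorter than the calculated value. The guess that the forming carbon-carbon contact would be the shorter of the two did not hold.

How far have the bonds changed? C3-C8 has made 25% of its change in bond order, and C8-C1 has made 67% of its change in bond order. The four forming and breaking bonds have made 61% of their change in bond order on average, and the transition state is late.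

The answer: a barrier of 63.1 kcal/mol above the separate reactants at B3LYP-D3/TZVP; a late transition state. A second calculation, at the more reliable ωB97M-V/def2-TZVP//B3LYP-D3(BJ)/def2-SVP and with each molecule at its lowest located minimum, gives this step a forward barrier of 71.9 kcal/mol and a reaction energy of +7.6 kcal/mol.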